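In `N[C:5](=O)/[C:6](N)=[C:2](/N)[C:3](N)=O>>N[C:5](=O)[C:3](N)=O.N[C:6]#[C:2]N`, which bonds have to be made and broken, and what is the barrier of this step?

Start with the bonds: C3-C5 forms, C3-C2 breaks, C5-C6 breaks, and C6-C2 rises to a triple bond. A class means here the same pattern of bonds that form, break or change their order, between the same elements; its members are steps of two public data sets, computed anew.

Now take the reactant, `N[C:5](=O)/[C:6](N)=[C:2](/N)[C:3](N)=O`, as drawn. Its backbone is a chain of four carbons, C5, C6, C2 and C3, with the double bond in the middle, between C6 and C2. Each of these two alkene carbons carries an amino group and one carboxamide group: C6 is bonded to the carboxamide carbon C5, and C2 to the carboxamide carbon C3. C5 and C3 each bear a carbonyl oxygen and an amino group, and none of the four chain carbons bears a hydrogen. The double bond as drawn places C5 and C3 on the same side of C6-C2, and the two amino groups of C6 and C2 on the other side. So the ends of the chain are the atoms that bond to each other, and the middle pair parts from them. Every change lies among these four carbons; the nitrogen and oxygen atoms keep their bonds as drawn. At the saddle point the reacting atoms form a ring of four atoms: C3, C5, C6 and C2.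

Two molecules come out. In `N[C:5](=O)[C:3](N)=O` the new bond C3-C5 links the two carboxamide carbons, and each of them still bears its carbonyl oxygen and amino group. In `N[C:6]#[C:2]N` C6 and C2 are joined by a triple bond, and each bears one amino group.

Both barriers are electronic energies in the gas phase, counted from the minimum at the reactant end of the path, on geometries from B3LYP-D3(BJ)/def2-SVP. -2.6 kcal/mol: by so much this step's barrier moves from M06-2X/def2-TZVP, 99.2 kcal/mol, to ωB97M-V/def2-TZVP, 96.6 kcal/mol. The class's own record, 64 steps computed alike: a median move of -0.1 kcal/mol, eight of ten from -2.3 kcal/mol to +1.7 kcal/mol: this step lies under the lower end of that span. The class's median move, -0.1 kcal/mol, is small: what counts on a next step of this class computed alike is the allowance: the barrier at M06-2X/def2-TZVP with the median added came within 2.2 kcal/mol of the barrier at ωB97M-V/def2-TZVP in eight of ten or more of these steps. On this step itself 99.2 kcal/mol with the median added gives 99.1 kcal/mol, 2.5 kcal/mol from the 96.6 kcal/mol at ωB97M-V/def2-TZVP: outside that allowance; taken as it is, the barrier at M06-2X/def2-TZVP misses that at ωB97M-V/def2-TZVP by 2.6 kcal/mol; this step is one of the 64 steps counted.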